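What could the forecaster see? It had the drawn reaction, `C=[C:5]=[CH:8][C:9](C)(C(C)=O)[CH3:1]>>C=[C:5](/[CH:8]=[C:9](/C)C(C)=O)[CH3:1]`, along with the bonds that change, the level and the medium. What did it lack? Every number of the calculation: no energy, no length, no bond order lay before it.

The drawing alone settles a good deal. C9 carries the methyl C1, a second methyl and an acetyl group, and it is joined to C8, an end of the allene, whose central carbon is C5. The methyl C1 moves from C9 to C5, across C8. C1-C5 forms and C1-C9 breaks, while C5-C8 drops to a single bond and C9-C8 rises to a double bond.

What can be reasoned from that? The forecaster reasoned that a saturated methyl shifting along a three-carbon framework would find no good cyclic overlap of orbitals. It pictured a loosely bound methyl above the allylic unit. The barrier should then lie beyond what a hydrogen shift or a well-allowed pericyclic step would cost. The forecaster argued that the methyl would keep partial contact with C9 and C5 at roughly equal distances. The forecaster judged the step to run downhill toward a conjugated dienone. It inferred that C1-C9 would stay slightly shorter than C1-C5. The transition state should be central.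

Each of these claims needs testing. What marks the computed structure as a saddle point at all? It carries a single imaginary frequency of 682i cm-1. What has to be fixed before an energy means anything? The level is B3LYP-D3(BJ)/def2-SVP in the gas phase and the energies are given in electronic energy, unless something else is named; a barrier is counted from the minimum at the reactant end of the path.

How high is the climb, and can one method be taken on trust? The calculation offers a barrier of 90.9 kcal/mol in electronic energy above the minimum at the reactant end of the path at M06-2X/def2-TZVP//B3LYP-D3(BJ)/def2-SVP in the gas phase. Another functional yields a barrier of 91.0 kcal/mol in electronic energy above the minimum at the reactant end of the path at ωB97M-V/def2-TZVP//B3LYP-D3(BJ)/def2-SVP in the gas phase. The third value is a barrier of 83.3 kcal/mol in electronic energy above the minimum at the reactant end of the path at B3LYP-D3(BJ)/def2-SVP in the gas phase. The blind forecast of 58.0 kcal/mol for the barrier in electronic energy above the minimum at the reactant end of the path at B3LYP-D3(BJ)/def2-SVP in the gas phase was 25.3 kcal/mol too low.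

How do the two ends of the path compare? The calculation places here a reaction energy in electronic energy between the minima at the two ends of the path at B3LYP-D3(BJ)/def2-SVP in the gas phase that comes to -13.6 kcal/mol.

Now the geometry, one bond at a time. What is known of the new bond? The optimised structures have C1-C5 at 1.51 Å at the product end of the path and C1-C5 at 2.28 Å at the transition state. The forecast of 2.20 Å for C1-C5 was 0.08 Å too short, which counts as a hit. And the bond that breaks? It runs from C1-C9 at 1.54 Å at the reactant end of the path to C1-C9 at 2.47 Å at the transition state. The forecast of 2.10 Å for C1-C9 was 0.37 Å too short. Which of the two is the longer one? C1-C9 at the transition state, 2.47 Å, is longer than C1-C5, 2.28 Å. The forecast that C1-C9 would stay slightly shorter than C1-C5 does not hold.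

Distances alone need a second measure beside them, and that measure has to be defined: charges are IAO charges and bond orders are Wiberg bond orders in the IAO basis. What do the two bonds to the methyl look like on this measure? The calculation gives C1-C5 with a bond order of 0.43 at the transition state and C1-C9 with a bond order of 0.34. Along the carbon chain stand C9-C8 with a bond order of 1.29 and C5-C8 with a bond order of 1.61.

Does charge gather on the moving carbon? The pair to compare is -0.38 e on C1 at the reactant end of the path and -0.43 e on C1 at the transition state. For the carbon it departs from, the pair is 0.01 e on C9 at the reactant end of the path and 0.04 e on C9 at the transition state.

Which bond carries the motion across the saddle point? C1-C5 makes up 78% of the stretching of the two forming and breaking bonds in the imaginary mode, and C1-C9 makes up 22% of the stretching of the two forming and breaking bonds in the imaginary mode.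

One question remains: how far has each bond travelled between the two ends of the path? C1-C5 has made 41% of its change in bond order at the transition state, and C1-C9 has made 66% of its change in bond order. C1-C9 is further along than C1-C5 at the transition state. On average the two forming and breaking bonds stand at 54% of their change in bond order at the transition state. The blind forecast that the transition state would be central holds: the saddle point is central.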